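At the reactant end of the path stand two separate molecules. The first is `CC[C:7](C)=[N+:4]=[N-:3]`, in which C7 carries an ethyl group and a methyl group and is drawn with a double bond to N4; N4 bears the formal positive charge and the terminal N3 the formal negative one. The second is `CO[CH:8]=[CH2:9]`, where C8 holds the methoxy group and C9 is the unsubstituted methylene end. The product, `CC[C@:7]1(C)[N:4]=[N:3][C@@H:8](OC)[CH2:9]1`, is a ring of five atoms. Reading one drawing against the other gives the list of changes. C7-C9 forms and N3-C8 forms. C7-N4 drops to a single bond, and so does C9-C8. In the product N4 and N3 remain joined by a double bond, and both formal charges are gone. The reacting atoms C7, N4, N3, C8 and C9 make up a ring of five atoms at the transition state.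

The drawings leave several matters open. Where on the path does the transition state lie? How high is it? Do the bond changes come in one stage or in several? How long are the two new bonds at a given point, and what is the energy there?

Two conventions are needed for what comes next. As to the bonding analysis, the charges are IAO charges and the bond orders are of Wiberg's kind, in the IAO basis. As to the energetics, energies are given in electronic energy at B3LYP-D3(BJ)/def2-SVP in the gas phase, unless something else is named, and a barrier is counted from the complex of the two partners.

The place to look first is the pair of contacts that close the ring, carbon to carbon on one side and nitrogen to carbon on the other. In the calculation, 25% into the stretch of the path in which the bonds change, the electronic energy at B3LYP-D3(BJ)/def2-SVP in the gas phase stands at 14.7 kcal/mol above the complex of the two partners; C7-C9 is 2.32 Å long (bond order 0.22), N3-C8 is 2.47 Å long (0.17).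

The next thing to locate is the top of the profile. On the computed path, the transition state comes at 35% of the stretch of the path in which the bonds change. On the character of this saddle point, judged by how far the bond changes have come, the transition state is early. Its height is a 15.9 kcal/mol barrier in electronic energy above the complex of the two partners at B3LYP-D3(BJ)/def2-SVP in the gas phase. A single-point energy on the same geometry yields a 17.8 kcal/mol barrier in electronic energy above the complex of the two partners at ωB97M-V/def2-TZVP//B3LYP-D3(BJ)/def2-SVP in the gas phase.

The question of stages can now be taken up: along the path the bonds change in one stage. For each of the two new bonds the analysis also marks a midpoint. For the carbon-carbon contact, C7-C9 is half changed at 43% of the stretch of the path in which the bonds change. For the nitrogen-carbon contact, N3-C8 is half changed at 52% of that stretch. What these two positions say about the sequence of the two bonds is left where the calculation leaves it.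

What remains is the product side of the profile, where the same two distances and the energy relative to the starting complex are again the quantities to read. There, 75% into the stretch of the path in which the bonds change, the electronic energy at B3LYP-D3(BJ)/def2-SVP in the gas phase stands at 7.4 kcal/mol below the complex of the two partners; C7-C9 is 1.70 Å long (bond order 0.89), N3-C8 is 1.98 Å long (0.67).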